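`C=C/[CH:5]=[N+:8](/C)[O-:9].FC(F)(F)[N:3]=[CH2:6]`

Two bonds to make, C5-N3 and O9-C6, in `C=C/[CH:5]=[N+:8](/C)[O-:9].FC(F)(F)[N:3]=[CH2:6]>>C=C[C@@H:5]1[N:8](C)[O:9][CH2:6][N:3]1C(F)(F)F`. The step drawn here, read from left to right, is a 1,3-dipolar cycloaddition of a nitrone to an imine. Nothing is drawn as breaking outright. C5-N8 drops to a single bond, and N3-C6 drops to a single bond. N8-O9 is a single line on both sides of the arrow.

Now the molecules, for later me. The nitrone has three reacting atoms in a row: C5, N8, O9. C5 carries one hydrogen and a vinyl group and is double-bonded to N8. N8 bears a methyl group and the formal positive charge. O9 is bonded to N8 alone and bears the formal negative charge. The imine brings two reacting atoms. C6 is a methylene end, double-bonded to N3, and N3 bears the trifluoromethyl group, whose carbon has three fluorines and is attached straight to nitrogen.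

The pairing of ends, as drawn: C5 of the nitrone goes to N3 of the imine, and O9 goes to C6. The vinyl double bond on C5 is drawn unchanged, and so is the trifluoromethyl group on N3. Both partners are neutral overall. At the saddle point the reacting atoms form a ring of five atoms, and the transition state is exo.

What is new in the product is a saturated ring of five atoms with two nitrogens and one oxygen in it, closed by the new bonds C5-N3 and O9-C6, and it has no formal charges. C5 now bears two ring nitrogens beside its hydrogen and vinyl group, and is a stereocentre as drawn. C6 is now a methylene between N3 and O9.

Counted from the separated molecules: electronic energies, gas phase, geometries from B3LYP-D3(BJ)/def2-SVP throughout. 12.5 kcal/mol at B3LYP/def2-SVP, 5.0 kcal/mol at B3LYP-D3(BJ)/def2-SVP: this step's barrier moves by -7.5 kcal/mol between the two. That move has a median of -8.0 kcal/mol in its class (47 steps computed alike) and runs from -8.9 kcal/mol to -6.7 kcal/mol in eight of ten: this step lies inside that span. A next step of this class computed alike: its barrier at B3LYP/def2-SVP plus the class's median, give or take 1.3 kcal/mol, is what to expect at B3LYP-D3(BJ)/def2-SVP: it held in eight of ten or more of these steps. For this step the sum is 4.5 kcal/mol and the barrier at B3LYP-D3(BJ)/def2-SVP 5.0 kcal/mol: 0.5 kcal/mol apart, within the allowance; taken as it is, the barrier at B3LYP/def2-SVP misses that at B3LYP-D3(BJ)/def2-SVP by 7.5 kcal/mol; this step is one of the 47 steps counted.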